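How high is the barrier of the step `COC(=O)O[C:9](=[CH2:3])[CH2:8][O:1][C:5]#[N:6]>>COC(=O)O[C:9]([CH2:3][N:6]=[C:5]=[O:1])=[CH2:8]`, and how far does that number differ from level to level?

The bond N6-C3 forms and the bond O1-C8 breaks. In the reactant, O1 is bonded to C8 and to C5, and C5 is triple-bonded to N6. C8 is bonded to C9, which carries the oxygen of the carbonate group and is double-bonded to the methylene end C3. In the product, N6 is bonded to C3, and the chain from C3 runs through N6 and C5 to O1, which is now a terminal oxygen. C8 has become the methylene end. C5-O1 rises to a double bond, and C8-C9 rises to a double bond as well. C9-C3 drops to a single bond. N6-C5 goes from a triple bond to a double bond. The carbonate group is drawn alike on both sides.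

As drawn, from left to right, this step is a [3,3]-sigmatropic rearrangement of an allylic cyanate or thiocyanate to an isocyanate or isothiocyanate.

At the saddle point the reacting atoms O1, C5, N6, C3, C9 and C8 form a ring of six atoms. That saddle point and the minima on both sides were optimised at B3LYP-D3(BJ)/def2-SVP, and every other level is a single point on those geometries. Three things are open. How high does the saddle point stand above the reactant? What energy lies between reactant and product? What does each single point give for these two quantities?

The setting, unless another is named: electronic energy, B3LYP-D3(BJ)/def2-SVP, the gas phase; a barrier is measured from the reactant at its lowest located minimum. The step faces a barrier of 18.9 kcal/mol in electronic energy above the reactant at its lowest located minimum at B3LYP-D3(BJ)/def2-SVP in the gas phase. It comes with a -31.5 kcal/mol reaction energy in electronic energy between the reactant and the product, each at its lowest located minimum at B3LYP-D3(BJ)/def2-SVP in the gas phase.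

Take B3LYP/6-31G(d) next. This single point gives a barrier of 17.2 kcal/mol in electronic energy above the reactant at its lowest located minimum at B3LYP/6-31G(d)//B3LYP-D3(BJ)/def2-SVP in the gas phase. For the whole step it gives a -28.9 kcal/mol reaction energy in electronic energy between the reactant and the product, each at its lowest located minimum at B3LYP/6-31G(d)//B3LYP-D3(BJ)/def2-SVP in the gas phase. Set against B3LYP-D3(BJ)/def2-SVP, B3LYP/6-31G(d)//B3LYP-D3(BJ)/def2-SVP lowers the barrier, counted from the reactant at its lowest located minimum, by 1.7 kcal/mol, both in electronic energy in the gas phase.

The next level carries the same basis set: M06-2X/6-31G(d). Here the step faces a barrier of 26.8 kcal/mol in electronic energy above the reactant at its lowest located minimum at M06-2X/6-31G(d)//B3LYP-D3(BJ)/def2-SVP in the gas phase. Reactant and product stand at a -25.5 kcal/mol reaction energy in electronic energy between the reactant and the product, each at its lowest located minimum at M06-2X/6-31G(d)//B3LYP-D3(BJ)/def2-SVP in the gas phase. Set against B3LYP-D3(BJ)/def2-SVP, M06-2X/6-31G(d)//B3LYP-D3(BJ)/def2-SVP raises the barrier, counted from the reactant at its lowest located minimum, by 7.9 kcal/mol, both in electronic energy in the gas phase.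

The remaining level returns to the basis set of the geometry: PBE0-D3(BJ)/def2-SVP. Its single point gives a barrier of 21.6 kcal/mol in electronic energy above the reactant at its lowest located minimum at PBE0-D3(BJ)/def2-SVP//B3LYP-D3(BJ)/def2-SVP in the gas phase. For the whole step there is a -33.5 kcal/mol reaction energy in electronic energy between the reactant and the product, each at its lowest located minimum at PBE0-D3(BJ)/def2-SVP//B3LYP-D3(BJ)/def2-SVP in the gas phase. Set against B3LYP-D3(BJ)/def2-SVP, PBE0-D3(BJ)/def2-SVP//B3LYP-D3(BJ)/def2-SVP raises the barrier, counted from the reactant at its lowest located minimum, by 2.7 kcal/mol, both in electronic energy in the gas phase.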